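What can be said before anything is computed? Start with the drawing, and with what sits on the reacting atoms. Each member is a six-membered ring holding one oxygen, and the parent is `O=[C:6]1[CH2:8][CH:4]=[CH:7][CH2:9][O:3]1`. Around that ring, the carbonyl carbon C6 is bound to the ring oxygen O3 and to the methylene carbon C8. C8 is bound to C4, C4 is double-bonded to C7, C7 is bound to the methylene carbon C9, and C9 is bound to O3. All six ring atoms belong to the reaction. Outside the ring stand only the carbonyl oxygen on C6, the hydrogens, and one group on C4. For the parent, the whole change with its atoms labelled is `O=[C:6]1[CH2:8][CH:4]=[CH:7][CH2:9][O:3]1>>O=[C:6]=[O:3].[CH2:8]=[CH:4][CH:7]=[CH2:9]`.

Which bonds have to change? Two break: C8-C6 and C9-O3. O3-C6 rises to a double bond, C8-C4 rises to a double bond, and C7-C9 rises to a double bond, while C4-C7 drops to a single bond. Carbon dioxide leaves, and a diene remains, with the group on C4 at one of its two inner carbons.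

What differs, then, from member to member? Only the group on C4, which is itself a reacting atom, and the six can be sorted by the atom that binds to it. In three members that atom is a carbon of a benzene ring. These are the pentafluorophenyl member, with fluorine on all five open ring positions, and the 4-methoxyphenyl and 4-methylphenyl members, each with its group at the ring position opposite C4. In the trimethylsilyl member silicon is bound to C4, in the methoxy member, `COC1=CCOC(=O)C1`, an oxygen, and in the hydrogen member a plain hydrogen.

What would the structures alone lead one to expect? The forecaster reasoned that positive character would spread over C9, C7 and C4 at the transition state. It reasoned that the growing diene would also begin to enjoy conjugation. A group on C4 able to donate electron density should lower the barrier most, and a group merely extending conjugation should lower it moderately. The methoxy group was expected to give the lowest barrier, as the strongest donor straight into C4. The 4-methoxyphenyl group should come next, with donation through its ring and conjugation with the diene, and the 4-methylphenyl group should come after it as a weaker donor. The trimethylsilyl group was expected to stand in the middle as a modest donor. The forecaster judged that the pentafluorophenyl group would offer little help, since its group of fluorines would withdraw electrons and twist its ring out of conjugation. Some conjugation should remain, so that member was expected to sit just below hydrogen. The hydrogen member, with neither donation nor conjugation, should have the highest barrier.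

A test of that ordering needs one convention for every energy. Unless something else is named, an energy here is an electronic energy at ωB97M-V/def2-TZVP on geometries from B3LYP-D3(BJ)/def2-SVP in the gas phase, and a barrier is counted from the reactant at its lowest located minimum. The blind forecast that the barriers would rise in the order the methoxy member, the 4-methoxyphenyl member, the 4-methylphenyl member, the trimethylsilyl member, the pentafluorophenyl member and the hydrogen member does not hold: in rising order of the barrier in electronic energy above the reactant at its lowest located minimum at ωB97M-V/def2-TZVP//B3LYP-D3(BJ)/def2-SVP in the gas phase: the methoxy member, 37.7 kcal/mol; the 4-methoxyphenyl member, 41.0 kcal/mol; the 4-methylphenyl member, 43.6 kcal/mol; the trimethylsilyl member, 45.3 kcal/mol, and the hydrogen member, 45.4 kcal/mol, about the same; the pentafluorophenyl member, 46.7 kcal/mol. Across the six, the calculation finds a range of 9.0 kcal/mol between the lowest and the highest value of the barrier in electronic energy above the reactant at its lowest located minimum at ωB97M-V/def2-TZVP//B3LYP-D3(BJ)/def2-SVP in the gas phase in the series.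

What else changes from member to member? Asking about one quantity at a time is the only safe way to go on. Begin with the whole change, from the ring to carbon dioxide and the diene. In rising order of the reaction energy in electronic energy between the separate, relaxed molecules of the two sides at ωB97M-V/def2-TZVP//B3LYP-D3(BJ)/def2-SVP in the gas phase: the hydrogen member, 1.0 kcal/mol, and the pentafluorophenyl member, 1.5 kcal/mol, and the methoxy member, 1.8 kcal/mol, about the same; the 4-methoxyphenyl member, 3.1 kcal/mol, and the 4-methylphenyl member, 3.1 kcal/mol, and the trimethylsilyl member, 3.8 kcal/mol, about the same. Does the reaction energy go along with the barrier here? Among the six members, in five of the eight pairs that differ in both, the lower barrier in electronic energy above the reactant at its lowest located minimum at ωB97M-V/def2-TZVP//B3LYP-D3(BJ)/def2-SVP in the gas phase goes with the higher reaction energy between the separate, relaxed molecules of the two sides, in the other three with the lower: the two do not go one way together; in six further pairs the barrier differs though the reaction energy does not.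

Next comes the transition state itself, and a sceptic wants the terms fixed at this point. By bond order is meant the Wiberg bond order in the IAO basis, by charge the IAO charge, at B3LYP-D3(BJ)/def2-SVP. How far along do the two breaking bonds stand? The transition state is central in all six members. Does that one word cover cases that differ? On average the two breaking bonds stand at 54% of their change in bond order at the transition state of the pentafluorophenyl member, and on average the two breaking bonds stand at 47% of their change in bond order at the transition state of the methoxy member.

An average can hide two bonds that stand apart, so the next thing to ask is which of them is further on. At the transition state of the pentafluorophenyl member, C9-O3 is further along than C8-C6, and at the transition state of the methoxy member, C9-O3 is further along than C8-C6. How uneven is the change in each member? The calculation assigns a synchronicity of 0.67 at the transition state of the pentafluorophenyl member, a synchronicity of 0.66 at the transition state of the trimethylsilyl member and a synchronicity of 0.72 at the transition state of the hydrogen member. Beside these stand a synchronicity of 0.55 at the transition state of the 4-methoxyphenyl member, a synchronicity of 0.61 at the transition state of the 4-methylphenyl member and a synchronicity of 0.52 at the transition state of the methoxy member.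

Charges are the remaining place to look, again one atom at a time. C8 is the carbon that parts from C6. In rising order of the charge on C8 at the transition state: the methoxy member, -0.36 e; the hydrogen member, -0.32 e, and the 4-methoxyphenyl member, -0.31 e, and the 4-methylphenyl member, -0.31 e, and the pentafluorophenyl member, -0.31 e, and the trimethylsilyl member, -0.30 e, about the same. O3 is the atom that parts from C9 and leaves within the carbon dioxide, and its values are worth seeing member by member. The optimised transition states carry O3 with a charge of -0.43 e at the transition state of the pentafluorophenyl member, O3 with a charge of -0.43 e at the transition state of the trimethylsilyl member and O3 with a charge of -0.42 e at the transition state of the hydrogen member. The other three carry O3 with a charge of -0.46 e at the transition state of the 4-methoxyphenyl member, O3 with a charge of -0.45 e at the transition state of the 4-methylphenyl member and O3 with a charge of -0.47 e at the transition state of the methoxy member. Does the charge on O3 at the transition state go along with the barrier here? Among the six members, in every pair that differs in both, the lower barrier in electronic energy above the reactant at its lowest located minimum at ωB97M-V/def2-TZVP//B3LYP-D3(BJ)/def2-SVP in the gas phase goes with the more negative charge on O3 at the transition state; in seven further pairs the barrier differs though that charge does not.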